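The starting material `C/[N:3]=[C:8](/O)[C:5](O)=[C:4](C)C` is an open chain of four reacting atoms, N3, C8, C5 and C4, drawn with alternating double and single bonds. N3 carries one methyl group and is doubly bonded to C8. C8 bears a hydroxyl group and is singly bonded to C5, which bears a second hydroxyl group. C5 is in turn doubly bonded to C4, the terminal carbon, which holds two methyl groups. The product `C[N:3]1[C:4](C)(C)[C:5](O)=[C:8]1O` joins the two ends of this chain.

Reading the two drawings against each other, four bonds are involved. C4-N3 forms and closes the ring. C5-C4 drops to a single bond, C8-C5 rises to a double bond, and C8-N3 drops to a single bond. At the saddle point the reacting atoms form a ring of four atoms, the same four that make up the chain. Both hydroxyl groups and all three methyl groups remain where they were.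

The drawings say which bonds change; they say nothing of the cost. How high is the barrier to this closure, and where does the product lie relative to the open chain? For the energies, what follows is electronic energy at B3LYP-D3(BJ)/def2-SVP in the gas phase wherever nothing else is named, with each barrier counted from the minimum at the reactant end of the path. The geometries of the saddle point and of the minima on both sides were optimised at B3LYP-D3(BJ)/def2-SVP; every other level discussed below is a single point on those geometries. At the geometry's own level the calculation gives a barrier of 60.5 kcal/mol in electronic energy above the minimum at the reactant end of the path at B3LYP-D3(BJ)/def2-SVP in the gas phase. The ring closure comes with a reaction energy of 26.5 kcal/mol in electronic energy between the minima at the two ends of the path at B3LYP-D3(BJ)/def2-SVP in the gas phase.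

How much does the number move when the level changes? The levels are taken one functional after another, beginning with the same functional and basis set without the dispersion term. There the calculation gives a barrier of 61.2 kcal/mol in electronic energy above the minimum at the reactant end of the path at B3LYP/def2-SVP//B3LYP-D3(BJ)/def2-SVP in the gas phase, and going from B3LYP-D3(BJ)/def2-SVP to B3LYP/def2-SVP//B3LYP-D3(BJ)/def2-SVP, in electronic energy in the gas phase, moves the barrier, counted from the minimum at the reactant end of the path, by 0.7 kcal/mol, which counts as about the same. The accompanying value for the closure is a reaction energy of 26.4 kcal/mol in electronic energy between the minima at the two ends of the path at B3LYP/def2-SVP//B3LYP-D3(BJ)/def2-SVP in the gas phase.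

The next functional comes with another basis set, and the calculation gives a barrier of 64.1 kcal/mol in electronic energy above the minimum at the reactant end of the path at M06-2X/def2-TZVP//B3LYP-D3(BJ)/def2-SVP in the gas phase. Against the starting level, going from B3LYP-D3(BJ)/def2-SVP to M06-2X/def2-TZVP//B3LYP-D3(BJ)/def2-SVP, in electronic energy in the gas phase, raises the barrier, counted from the minimum at the reactant end of the path, by 3.6 kcal/mol. Alongside it stands a reaction energy of 24.8 kcal/mol in electronic energy between the minima at the two ends of the path at M06-2X/def2-TZVP//B3LYP-D3(BJ)/def2-SVP in the gas phase.

For the remaining functional the calculation gives a barrier of 62.2 kcal/mol in electronic energy above the minimum at the reactant end of the path at ωB97M-V/def2-TZVP//B3LYP-D3(BJ)/def2-SVP in the gas phase and a reaction energy of 24.2 kcal/mol in electronic energy between the minima at the two ends of the path at ωB97M-V/def2-TZVP//B3LYP-D3(BJ)/def2-SVP in the gas phase. As for the shift, going from B3LYP-D3(BJ)/def2-SVP to ωB97M-V/def2-TZVP//B3LYP-D3(BJ)/def2-SVP, in electronic energy in the gas phase, raises the barrier, counted from the minimum at the reactant end of the path, by 1.6 kcal/mol.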